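How high is the barrier for this turn? I go to the drawing. `c1([cH:8][c:7]2c(cc1)s[cH:5][c:2]2-[c:1]1[cH:6]ncn[c:9]1[CH3:4])COc1ccc(cc1)[C@H](Cc1[nH]nnn1)C#CC` I find the moving part at C1-C2. C1 sits in the pyrimidine ring, and C2 sits in the thiophene ring of a benzothiophene. What happens here is the passage of two linked aromatic rings through a common plane. I read the flanks of the bond. Of the four atoms beside the axis, C6 bears a hydrogen, C9 bears a methyl group, C5 bears a hydrogen and C7 belongs to a fused ring. In the flat form C9 lines up with C5, and C6 with C7. I want a calculation to test my reading. The source of the geometries and energies is a neural network potential named OrbMol v2.

The forecaster, seeing only the drawing and the motion, began with the flanks of the bond. The methyl group on C9 and the peri hydrogen H8 together seemed to forbid a flat start, and conjugation between an electron-poor pyrimidine and the thiophene ring looked too weak to resist, with the methyl pushing the twist beyond that of a plain aryl at this position. The flat form in question looked the kinder of the possible passages, because the methyl passed H5 and H6 passed H8. The splayed outer bonds of the thiophene ring seemed to soften the meeting of the methyl with H5, while the contact of H6 with H8 looked real but modest, eased by the same splay, by opening angles and by bending out of plane. The methyl could also rotate to set a pair of hydrogens astride the plane, and some regained conjugation helped a little. Together these reasons pointed to a moderate barrier, far below the passage that put the methyl against H8.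

Now I open the calculation. The potential was fitted to ωB97M-V in def2-TZVPD. I take the twist first. Before the turn the twist about C1-C2 is about 60°, at the transition state 1°, after the turn about 60°. For the twist at the start the guess was 62°, about 2° too wide. I check the geometry at the axis. C1-C2 runs from 1.48 Å before the turn to 1.49 Å at the transition state and to 1.48 Å after the turn. Before the turn the angle C9-C1-C2 is 123°, at the saddle point 126°, after the turn 124°. The dihedral angle C9-C1-C2-C7 is -179° in the transition state. I go on to the contacts. On the edge where C9 faces C5, the closest contact at the transition state is H4···H5 at 1.98 Å. Where C6 passes C7, H6···H8 closes to 1.65 Å in the transition structure. I come to the energies. The scale is gas-phase electronic energy, from the starting minimum. The end minus the start comes to 0.0 kcal/mol, and the two count as level. The path takes a climb of 10.3 kcal/mol to the saddle point. The path began from a single initial conformer. I set the forecast beside that result. The guess for the barrier, 7.0 kcal/mol, proved 3.3 kcal/mol too low. I note the limit of my answer. Only this passage was computed, not the one that brings C9 past C7.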